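`C[C:8](=O)[O:4]/[C:9](C)=[C:5](/c1cccnc1)[C:7](C(F)(F)F)=[O:1]`

Look first at what hangs on the reacting atoms. C8 is the carbonyl carbon of an acetyl group, carrying a methyl group and its own carbonyl oxygen. That acetyl group is tied through O4 to C9, an alkene carbon that also bears a methyl group. C9 is double-bonded to C5, and C5 holds a pyridine ring, attached at the ring carbon meta to the ring nitrogen. C5 also carries C7, a ketone carbon with a trifluoromethyl group on it and O1 as its carbonyl oxygen. Written out, the starting material is `C[C:8](=O)[O:4]/[C:9](C)=[C:5](/c1cccnc1)[C:7](C(F)(F)F)=[O:1]`: an acetate ester on the alkene at C9, and a trifluoromethyl ketone on the alkene at C5.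

What happens at the bench chemist's level of drawing is simple: the acetyl group walks from one oxygen to the other. O1-C8 forms and O4-C8 breaks. Along the chain between the two oxygens, C7-C5 rises to a double bond, C9-O4 rises to a double bond, O1-C7 drops to a single bond and C5-C9 drops to a single bond.

The product is `C[C:8](=O)[O:1]/[C:7](C(F)(F)F)=[C:5](/c1cccnc1)[C:9](C)=[O:4]`, the same groups with their roles swapped. The acetyl group now sits on O1, and O1 sits on C7, which keeps the trifluoromethyl group and is now an alkene carbon. C9 keeps its methyl group and is now a ketone carbon with O4 as its carbonyl oxygen, giving a methyl ketone. C5 stays in the middle and still holds the pyridine ring. The acetyl group arrives with its methyl group and carbonyl oxygen as they were.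

A card of this reaction's class is counted over 35 reactions that we have computed ourselves, each with a path that joins its two ends; each is, as drawn, a 1,5-shift of an acyl group between the two oxygens of an enol ester of a 1,3-dicarbonyl compound; all of them start from an enol formate, acetate or other ester formed at the acetyl group of a 1,3-diketone, or an enol acetate formed at the formyl group of a 3-oxoaldehyde, and have 14 to 23 non-hydrogen atoms in all; the card was counted without this reaction, of which the same holds. Energies are electronic energies at ωB97M-V/def2-TZVP//B3LYP-D3(BJ)/def2-SVP in the gas phase; a barrier counts from the minimum at the reactant end of the path. On the card the middle eight tenths of the barriers run from 12.4 kcal/mol to 16.6 kcal/mol, around a median of 14.5 kcal/mol: that median is the estimate for this reaction. How far such an estimate carries, the members show: left out in turn and given the median of the others, they are missed by 1.1 kcal/mol on the mean; for 77% of them the estimate lies within two kcal/mol. Computed for this reaction itself, the barrier is 15.3 kcal/mol. This barrier lies inside the span in which eight of ten of the card's barriers lie. The estimate missed by 0.8 kcal/mol, too low; that is about as large as the card's mean error of 1.1 kcal/mol. At the saddle point, O1-C8 measures 1.67 Å to 1.78 Å in eight of ten of the card's reactions; the estimate, their median, is 1.75 Å, the calculated length 1.77 Å, 0.02 Å apart; O4-C8 measures 1.68 Å to 1.80 Å in eight of ten of the card's reactions; the estimate, their median, is 1.76 Å, the calculated length 1.77 Å, 0.01 Å apart. Judged by how far the bond changes have come, the transition state is central.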